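Student: What am I looking at in this step, and which bonds change from one side to the other?

Tutor: Begin with the groups at the reacting atoms in the drawing: `CCC[N+:7]([BH-:5](C)C)=[CH2:6]>>CCC[N:7]([B:5](C)C)[CH3:6]`. On the left, B5 carries two methyl groups and H5, and it bears the formal negative charge. Its neighbour N7 bears the formal positive charge and carries a propyl group, and a double bond joins it to C6, a methylene end with two hydrogens of its own.

As drawn, from left to right, this step is a hydride shift from boron to carbon in the Lewis adduct of a borane and an imine. The step starts from the Lewis adduct of the borane and the imine, and the B-N bond stays; the saddle point and the path are computed here for that adduct alone, in the gas phase.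

Now take the right side. One new bond stands there, C6-H5, and one is gone, B5-H5: H5 passes from B5 to C6. C6-N7 drops to a single bond, and C6 is a methyl group on N7. The product is a neutral molecule with no formal charges: N7 has the propyl group, that methyl group and B5 as its three neighbours, and B5 has N7 and two methyl groups as its three.

Reaction energies are differences between the reactant and the product, each at its lowest located minimum; all energies are electronic energies in the gas phase; only the level of the energy changes: the geometries are those of B3LYP-D3(BJ)/def2-SVP. From B3LYP-D3(BJ)/def2-SVP to B3LYP-D3(BJ)/def2-TZVP this step's reaction energy goes from -34.9 kcal/mol to -33.3 kcal/mol, a shift of +1.6 kcal/mol. Over 90 counted steps of this class, the shift has a median of +1.3 kcal/mol, eight of ten from +0.9 kcal/mol to +1.6 kcal/mol; this step is among those counted and lies at the upper end of that span. For a further step in this class, add 1.3 kcal/mol to the value at B3LYP-D3(BJ)/def2-SVP, and the result estimates its reaction energy at B3LYP-D3(BJ)/def2-TZVP, with a margin of 0.4 kcal/mol, that span's farthest reach from its median; the margin tells how well the one level can stand in for the other in this class, not how accurate either is. Applied to this step, the rule turns -34.9 kcal/mol into -33.6 kcal/mol (plus 1.3 kcal/mol); the calculation at B3LYP-D3(BJ)/def2-TZVP has -33.3 kcal/mol; 0.3 kcal/mol apart, inside the margin.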